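I start at the reactant end, with the reaction as drawn: `C1CC1[NH2+:8][BH3-:3].FC(F)(F)[C:2](c1ccco1)=[O:7]>>C1CC1[NH:8][BH2:3].FC(F)(F)[C@H:2](c1ccco1)[OH:7]`. I take the left side atom by atom. One partner is `[BH3-:3][NH2+:8]C1CC1`. N8 carries a three-membered carbon ring, H8 and one other hydrogen. B3 carries H3 and two other hydrogens. N8 and B3 are bonded to each other. N8 bears the formal plus charge and B3 the formal minus charge. The other partner is `[O:7]=[C:2](c1ccco1)C(F)(F)F`. C2 is double-bonded to O7. C2 also carries a trifluoromethyl group and a five-membered ring with one oxygen in it.

On the right stand `[BH2:3][NH:8]C1CC1` and `[OH:7][C@@H:2](c1ccco1)C(F)(F)F`. The former H8 now sits on O7. The former H3 now sits on C2. N8 and B3 stay bonded. So I write down the changes. H8-N8 breaks and H8-O7 forms. B3-H3 breaks and H3-C2 forms. C2-O7 drops to a single bond. Two bonds form and two break, and two hydrogens travel to two new homes. As drawn, from left to right, this step is a transfer of two hydrogens from an amine borane to a carbonyl group.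

I need my terms fixed now. Unless something else is named, barriers are counted from the complex of the two partners and given in electronic energy, in the gas phase, at B3LYP-D3(BJ)/def2-SVP. The bond orders are of Wiberg's kind, in the IAO basis.

I follow the four bonds by label: H8-O7, H3-C2, H8-N8, B3-H3. Once 26% of the stretch of the path in which the bonds change lies behind, the electronic energy at B3LYP-D3(BJ)/def2-SVP in the gas phase has come to 6.0 kcal/mol above the complex of the two partners; H8-O7 measures 1.64 Å (bond order 0.12), H3-C2 measures 1.77 Å (0.15), H8-N8 measures 1.05 Å (0.77), B3-H3 measures 1.26 Å (0.78).

Now I move on to the top of the path. Where does the transition state lie? The transition state is reached at 45% of the stretch of the path in which the bonds change. Judged by how far the bond changes have come at the transition state, 35% on average (under 40% early, over 60% late), the transition state is early; the per cent of the stretch says where it lies on the way, which is another measure. How high is that transition state? The calculation finds a barrier that comes to 7.8 kcal/mol above the complex of the two partners, in electronic energy at B3LYP-D3(BJ)/def2-SVP in the gas phase. Right beside it I set a barrier that comes to 10.4 kcal/mol above the complex of the two partners, in electronic energy at ωB97M-V/def2-TZVP//B3LYP-D3(BJ)/def2-SVP in the gas phase.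

Now H8, the hydrogen that travels from N8 to O7. Do H8-O7 and H8-N8 change together or one after the other? Along the path H8-O7 and H8-N8 change together.

Then H3, the hydrogen that travels from B3 to C2. How does H3-C2 stand against H8-O7 at the transition state? At the transition state, H8-O7 is less advanced than H3-C2. And how does B3-H3 stand against H8-N8 there? At the transition state, B3-H3 is further along than H8-N8.

I go on along the path and turn to the same four bonds: H8-O7 and H3-C2, the two new ones, H8-N8 and B3-H3, the two old ones. Once 97% of the stretch of the path in which the bonds change lies behind, the electronic energy at B3LYP-D3(BJ)/def2-SVP in the gas phase has come to 11.1 kcal/mol below the complex of the two partners; H8-O7 measures 0.98 Å (bond order 0.79), H3-C2 measures 1.11 Å (0.83), H8-N8 measures 1.91 Å (0.08), B3-H3 measures 1.84 Å (0.08). From the point at 97% of that stretch the energy has 7.7 kcal/mol yet to fall to the minimum at the product end of the path. The calculation gives a reaction energy that comes to -18.8 kcal/mol between the minima at the two ends of the path, in electronic energy at B3LYP-D3(BJ)/def2-SVP in the gas phase.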